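Both reactions begin with the same molecule, `C[O:8][C:5]CF`, in which C5 carries two bonds: one to the methoxy oxygen O8 and one to the fluoromethyl carbon. Both also use the same kind of partner, a silane with hydrogen on silicon. The ethyl member is drawn as `C[O:8][C:5]CF.CC[SiH3:2]>>CC[SiH2:2][C@H:5](CF)[O:8]C` and the cyclopropyl member as `C[O:8][C:5]CF.C1CC1[SiH3:2]>>C[O:8][C@@H:5](CF)[SiH2:2]C1CC1`. In each of them C5-Si2 forms, C5-H2 forms and Si2-H2 breaks, all in the same step.

What differs between them? Only the group on Si2, ethyl in one and cyclopropyl in the other. Where does that group sit relative to the reacting atoms? It sits directly on one of them: Si2 is the atom at which C5-Si2 forms and Si2-H2 breaks. The group's own bonds stay as drawn.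

What does the swap do to the barrier? Energies are given in electronic energy at ωB97M-V/def2-TZVP//B3LYP-D3(BJ)/def2-SVP in the gas phase and a barrier is counted from the separated molecules, unless something else is named. In the calculation, going from the ethyl member to the cyclopropyl member lowers the barrier in electronic energy above the separated molecules at ωB97M-V/def2-TZVP//B3LYP-D3(BJ)/def2-SVP in the gas phase by 1.2 kcal/mol, from -0.9 kcal/mol to -2.1 kcal/mol.

Where on the path does the saddle point lie in each member? The bond orders are of Wiberg's kind, in the IAO basis and the charges are IAO charges, at B3LYP-D3(BJ)/def2-SVP. On this scale, the transition state is early in both members.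

Which of the two new bonds has come further? The group stands on Si2. The new bond to look at is therefore C5-Si2, set against C5-H2. C5-Si2 is further along than C5-H2 at the transition state of the ethyl member, and C5-Si2 is further along than C5-H2 at the transition state of the cyclopropyl member.

How does the breaking bond compare? Si2-H2 also belongs to the silicon that carries the group, and H2 is the atom handed over to C5. Si2-H2 and C5-H2 are about equally far along at the transition state of the ethyl member, and at the transition state of the cyclopropyl member, Si2-H2 and C5-H2 are about equally far along.

How do the two saddle points compare, bond by bond and atom by atom? Placed next to each other in the calculation, the two members are about the same in the share of its change in bond order that C5-Si2 has made, the share of its change in bond order that C5-H2 has made, the share of its change in bond order that Si2-H2 has made, the charge on C5, the charge on Si2 and the charge on H2, all at the transition state.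

Where does each step end? The ethyl member arrives at `CC[SiH2:2][C@H:5](CF)[O:8]C` and the cyclopropyl member at `C[O:8][C@@H:5](CF)[SiH2:2]C1CC1`, with C5 now bearing silicon and hydrogen. The reaction energy in electronic energy between the separate, relaxed molecules of the two sides at ωB97M-V/def2-TZVP//B3LYP-D3(BJ)/def2-SVP in the gas phase for the ethyl member, -73.0 kcal/mol, and that for the cyclopropyl member, -72.9 kcal/mol, are about the same.

How much does the barrier difference hang on the method? Take the energies from the method that gave the structures. The barrier in electronic energy above the separated molecules at B3LYP-D3(BJ)/def2-SVP in the gas phase for the ethyl member, -2.7 kcal/mol, and that for the cyclopropyl member, -3.3 kcal/mol, are about the same.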